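`CC(=O)c1cccc[c:9]1[O:5][C:3](C)=[S:7]>>CC(=O)c1cccc[c:9]1[S:7][C:3](C)=[O:5]`

`C[C:3](=[S:7])[O:5][c:9]1ccccc1Oc1ccccc1>>C[C:3]([S:7][c:9]1ccccc1Oc1ccccc1)=[O:5]`

As drawn, from left to right, either reaction is a 1,3 shift of an aryl group from oxygen to sulfur in O-aryl thiono compounds.

The single change between the two structures is one group on the benzene ring: the acetyl member carries an acetyl group where the phenoxy member carries a phenoxy group. In both members that group is bonded to the ring carbon adjacent to C9, which places it next to a reacting atom and on none of the reacting atoms itself. The acetyl group joins the ring through its carbonyl carbon, which also bears a methyl group; the phenoxy group joins the ring through an ether oxygen, which links it to a second, unsubstituted benzene ring. The remainder of the reactant is common to both members. Ring carbon C9 bears O5, O5 is singly bonded to C3, C3 carries a methyl group, and C3 is doubly bonded to the sulfur S7. In the shift, the new bond C9-S7 forms and C9-O5 breaks, and the aryl ring passes from oxygen to sulfur. C3-S7 drops to a single bond and O5-C3 rises to a double bond. Each product has the ring bonded through C9 to S7, with S7 singly bonded to C3, and C3 carrying the methyl group and doubly bonded to O5. The group adjacent to C9 stays on the ring in both products.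

Both kinds of energy rest on the geometries computed at B3LYP-D3(BJ)/def2-SVP, and the harmonic frequencies are computed there too; the barriers are given at B3LYP-D3(BJ)/def2-SVP, in the gas phase, all of them; at 1.0 kcal/mol or less a gap counts as too close to call; a barrier means, for both members, the height above the reactant at its lowest located minimum; a free energy here means 298.15 K and an ideal gas at 1 atm for every molecule. For the acetyl member the barrier in electronic energy is 38.9 kcal/mol, for the phenoxy member it is 41.9 kcal/mol; between the two lies a gap of 3.0 kcal/mol, the acetyl member being the lower. In free energy the barrier is 37.7 kcal/mol for the acetyl member and 40.4 kcal/mol for the phenoxy member: the two lie 2.7 kcal/mol apart, and the acetyl member has the lower barrier. The barriers move by -1.2 kcal/mol for the acetyl member and by -1.5 kcal/mol for the phenoxy member between electronic energy and free energy; the gap, the phenoxy member's barrier less the acetyl member's, goes from +3.0 kcal/mol to +2.7 kcal/mol: a move of 0.3 kcal/mol. For the 177 pairs counted in this class, which 162 reactions make up, by size, the median move is 1.4 kcal/mol for a barrier and 0.3 kcal/mol for a gap, and eight gaps of ten move by 0.6 kcal/mol or less; of the 48 pairs whose gap is called in electronic energy, the order in free energy is the same in 34, the reverse in none and too close to call in 14; the class's count takes in this pair too. As for a further pair of this class, the gap in electronic energy carries over to free energy as it is, within 0.6 kcal/mol in eight cases of ten; the barriers themselves move at least twice as far: 1.4 kcal/mol in the median against 0.3 kcal/mol; what is counted is what the change of the kind of energy does to a pair's gap, not the error of the harmonic treatment. With 0.3 kcal/mol, the move of this pair's gap lies within the allowance of 0.6 kcal/mol; and the order stands: the lower barrier is the acetyl member's in electronic energy and in free energy.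

How often such an estimate holds was counted on some computed cases of the class; for further cases it may hold less often.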